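Which bonds have to be made and broken in `C[C@@H:7]1[O:1][C:3](=O)[CH2:6][CH:2]=[C:5]1c1ccc(Cl)cc1>>C/[CH:7]=[C:5](/c1ccc(Cl)cc1)[CH:2]=[CH2:6].O=[C:3]=[O:1]`?

Two bonds have to break, C6-C3 and C7-O1, and both belong to the ring of the reactant. As drawn, from left to right, this step is a retro-hetero-Diels-Alder loss of carbon dioxide from a 3,6-dihydro-2-pyranone to a diene.

Let us start with the left side, which holds one molecule, `C[C@@H:7]1[O:1][C:3](=O)[CH2:6][CH:2]=[C:5]1c1ccc(Cl)cc1`. Its six-membered ring contains five carbon atoms and one oxygen atom, O1. C3 is a carbonyl carbon, joined to O1 in a cyclic ester, and the ring has one carbon-carbon double bond, between C2 and C5.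

The right side holds two molecules: the open-chain diene `[CH2:6]=[CH:2]/[C:5](=[CH:7]\C)c1ccc(Cl)cc1` and carbon dioxide `O=[C:3]=[O:1]`. C3 ends up in carbon dioxide, together with its carbonyl oxygen and O1. O1-C3 rises to a double bond. The four carbon atoms C6, C2, C5 and C7 stay joined as a chain, and they make up the diene. C6-C2 rises to a double bond, and so does C5-C7, while C2-C5 drops to a single bond. Each of these new double bonds lies between atoms that were already bonded in the ring.

Now for what the reacting atoms carry. C7 bears a methyl group and one hydrogen, and it is a stereocentre in the ring as drawn; in the diene it is a trigonal alkene carbon. C5 bears the chlorophenyl ring. C6 is a methylene group in the ring and a methylene end in the diene. As drawn, the methyl group and the chlorophenyl ring stand on opposite sides of C5-C7 in the diene.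

A single level serves throughout, B3LYP-D3(BJ)/def2-SVP in the gas phase, for geometries and harmonic frequencies too; in this class one molecule becomes two; the two reaction energies told here are taken between the separate, relaxed molecules of the two sides, as the product side's energy less the reactant side's. The electronic reaction energy of this step, 5.4 kcal/mol, becomes 1.6 kcal/mol with zero-point energy: the correction amounts to -3.8 kcal/mol. Splitting one molecule into two turns some vibrations into free motion; each vibration holds zero-point energy even at absolute zero, and the product side carries less of that energy. Class aside, over 8,144 computed steps in which one molecule becomes two, none larger than 24 non-hydrogen atoms, the correction has a median of -3.8 kcal/mol, and four in five lie between -5.0 kcal/mol and -2.4 kcal/mol; for any such step of a class not counted here: take 3.8 kcal/mol off its electronic reaction energy; margin 1.4 kcal/mol. -3.6 kcal/mol is the median correction of 492 counted steps of this one class; four in five of them lie from -3.9 kcal/mol to -3.3 kcal/mol; this step lies inside that range. For a further step of the class: take 3.6 kcal/mol off its electronic reaction energy to obtain the one with zero-point energy; margin 0.3 kcal/mol, as far as that range reaches from the median; the two margins come from how far the corrections scatter; the error of the level itself is in neither. On this step the rule by the count of molecules gives 1.6 kcal/mol, which is the computed value to the tenth. With the class known, 5.4 kcal/mol less 3.6 kcal/mol comes to 1.8 kcal/mol, which leaves 0.2 kcal/mol to the computed 1.6 kcal/mol, inside the class's margin of 0.3 kcal/mol; of the two the rule by the count of molecules lands nearer.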